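`CC[C@@:4]1(c2ccc(Cl)cc2)[CH2:7][C:9](=O)[O:2]1`

A: C4 carries an ethyl group and a chlorophenyl group and is bonded to C7 and O2. C7 is a methylene, and C9 carries the carbonyl oxygen and is bonded to C7 and O2, so these four atoms make a four-membered ring.

B: And the step as drawn?

A: `CC[C@@:4]1(c2ccc(Cl)cc2)[CH2:7][C:9](=O)[O:2]1>>CC[C:4](c1ccc(Cl)cc1)=[O:2].O=[C:9]=[CH2:7]`

B: What class is that?

A: The step drawn here, read from left to right, is a [2+2] cycloreversion of a beta-lactone to a ketene and a carbonyl compound.

B: Which bonds change?

A: C7-C4 and O2-C9 break. C4-O2 rises to a double bond in the ketone, and C7-C9 rises to a double bond in the ketene.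

B: What would one expect for the barrier from the structures alone?

A: The forecaster reasoned that opening two strong sigma bonds in one step should be costly. It expected the opening of the ring to help, but it reasoned that the transition structure must twist and carry two partially formed pi systems at once. It also expected the chlorophenyl group to help a little, with positive or radical character on C4 and an incipient carbonyl conjugated with the aryl ring.

B: And the reaction energy?

A: The forecaster reasoned that two sigma bonds are traded for two pi bonds and that the ketene pi system is a poor one. Opening the ring and conjugation in the new aryl ketone should cut the cost, but the forecaster concluded that the step should stay clearly uphill in electronic energy.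

B: Then to the calculation. How high is the saddle point?

A: For the count, unless something else is named, an energy here is an electronic energy at ωB97M-V/def2-TZVP on geometries from B3LYP-D3(BJ)/def2-SVP in the gas phase, and a barrier is counted from the reactant at its lowest located minimum. Computed, the step has a barrier of 54.8 kcal/mol in electronic energy above the reactant at its lowest located minimum at ωB97M-V/def2-TZVP//B3LYP-D3(BJ)/def2-SVP in the gas phase. The blind forecast of 48.0 kcal/mol for the barrier in electronic energy above the reactant at its lowest located minimum at ωB97M-V/def2-TZVP//B3LYP-D3(BJ)/def2-SVP in the gas phase was 6.8 kcal/mol too low.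

B: What does zero-point energy mean for that figure?

A: Zero-point energy is the vibrational energy that a molecule keeps even at absolute zero. With that term the step has a barrier of 52.1 kcal/mol in electronic energy with zero-point energy above the reactant at its lowest located minimum at ωB97M-V/def2-TZVP//B3LYP-D3(BJ)/def2-SVP in the gas phase.

B: Enthalpy?

A: Enthalpy brings a barrier of 52.5 kcal/mol in enthalpy above the reactant at its lowest located minimum at ωB97M-V/def2-TZVP//B3LYP-D3(BJ)/def2-SVP in the gas phase.

B: And free energy?

A: The harmonic treatment gives a barrier of 51.8 kcal/mol in free energy (harmonic, 1 atm) above the reactant at its lowest located minimum at ωB97M-V/def2-TZVP//B3LYP-D3(BJ)/def2-SVP in the gas phase. Treating the low modes after Grimme gives a barrier of 51.8 kcal/mol in free energy (low modes after Grimme, 1 atm) above the reactant at its lowest located minimum at ωB97M-V/def2-TZVP//B3LYP-D3(BJ)/def2-SVP in the gas phase.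

B: What about the standard state?

A: The harmonic treatment then shows a barrier of 51.8 kcal/mol in free energy (harmonic, 1 M) above the reactant at its lowest located minimum at ωB97M-V/def2-TZVP//B3LYP-D3(BJ)/def2-SVP in the gas phase. The low-mode treatment shows a barrier of 51.8 kcal/mol in free energy (low modes after Grimme, 1 M) above the reactant at its lowest located minimum at ωB97M-V/def2-TZVP//B3LYP-D3(BJ)/def2-SVP in the gas phase.

B: From where else can the count start?

A: The path has an end point of its own, and that zero yields a barrier of 54.7 kcal/mol in electronic energy above the minimum at the reactant end of the path at ωB97M-V/def2-TZVP//B3LYP-D3(BJ)/def2-SVP in the gas phase.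

B: Where does the step lead?

A: The step has a reaction energy in electronic energy between the minima at the two ends of the path at B3LYP-D3(BJ)/def2-SVP in the gas phase that comes to 21.0 kcal/mol. The path also has a reaction energy in electronic energy between the minima at the two ends of the path at ωB97M-V/def2-TZVP//B3LYP-D3(BJ)/def2-SVP in the gas phase that comes to 24.2 kcal/mol. The separated products give a reaction energy in electronic energy between the separate, relaxed molecules of the two sides at ωB97M-V/def2-TZVP//B3LYP-D3(BJ)/def2-SVP in the gas phase that comes to 27.1 kcal/mol. The blind forecast of 22.0 kcal/mol for the reaction energy in electronic energy between the separate, relaxed molecules of the two sides at ωB97M-V/def2-TZVP//B3LYP-D3(BJ)/def2-SVP in the gas phase was 5.1 kcal/mol too low.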